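Notes to self: start with the frontier orbitals, on this step: `c1coc(/[CH:4]=[CH:5]/[CH:9]=[CH2:8])c1.CO/[CH:2]=[CH:3]/C#N>>CO[C@H:2]1[C@H:4](c2ccco2)[CH:5]=[CH:9][CH2:8][C@@H:3]1C#N`.

The step drawn here, read from left to right, is a Diels-Alder reaction.

Partner A is `[CH2:8]=[CH:9]/[CH:5]=[CH:4]/c1ccco1`, which bears C4, C5, C8 and C9, and partner B is `CO/[CH:2]=[CH:3]/C#N`, which bears C2 and C3.

For partner A the calculation places the HOMO of partner A at -5.5 eV at B3LYP-D3(BJ)/def2-SVP and the LUMO of partner A at -1.6 eV at B3LYP-D3(BJ)/def2-SVP. Partner B has the HOMO of partner B at -7.0 eV at B3LYP-D3(BJ)/def2-SVP and the LUMO of partner B at -1.0 eV at B3LYP-D3(BJ)/def2-SVP. Which pairing of a filled orbital with an empty one lies closer? Here, the gap from the HOMO of partner A to the LUMO of partner B at B3LYP-D3(BJ)/def2-SVP, 4.6 eV, is smaller than the gap from the HOMO of partner B to the LUMO of partner A at B3LYP-D3(BJ)/def2-SVP, 5.4 eV.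

Now the drawing. C4 carries the furan ring, C2 the methoxy group and C3 the cyano group, and C8 is the methylene end of the chain. Two bonds form, C8-C3 and C4-C2, and a six-membered ring closes through C2, C4, C5, C9, C8 and C3. C9-C5 rises to a double bond. C8-C9, C5-C4 and C3-C2 each drop to a single bond.

Open questions for the saddle point: how long is each new bond, how far has each come, and does the path pause anywhere on the way? Does charge really pass between the partners?

The reacting atoms form a ring of six atoms in an endo transition state, with the cyano group as the reference. The optimised structure has 2.10 Å for C8-C3 and 2.27 Å for C4-C2 at the transition state. Charges are IAO charges and bond orders are Wiberg bond orders in the IAO basis, at B3LYP-D3(BJ)/def2-SVP. In those terms, C8-C3 stands at 46% of its change in bond order at the transition state, and C4-C2 stands at 36% of its change in bond order. Averaging over both, the two forming bonds have made 41% of their change in bond order on average.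

And the bonds of the old framework? The saddle point carries a bond order of 1.38 for C5-C4 and a bond order of 1.31 for C3-C2.

On charge, partner A has given up 0.03 e of charge at the transition state, and partner B has taken up 0.03 e of charge at the transition state.

Where does this structure lie between reactants and product? This is a central transition state. As for pauses, the path runs in one stage.

Now the heights. Energies are given in electronic energy at ωB97M-V/def2-TZVP//B3LYP-D3(BJ)/def2-SVP in the gas phase and a barrier is counted from the separated molecules, unless something else is named. The climb comes out as a 27.2 kcal/mol barrier above the separated molecules, in electronic energy at ωB97M-V/def2-TZVP//B3LYP-D3(BJ)/def2-SVP in the gas phase.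

Where does the step end? The cyclohexene product `CO[C@@H]1[C@@H](C#N)CC=C[C@H]1c1ccco1` closes the step with a reaction energy that comes to -36.9 kcal/mol between the separate, relaxed molecules of the two sides, in electronic energy at ωB97M-V/def2-TZVP//B3LYP-D3(BJ)/def2-SVP in the gas phase.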